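Which end of this alkyne does the oxygen of the nitrone attach to, and how high is the barrier each way?

Let us start with what is drawn. The nitrone is `C/[N+:8]([O-:4])=[CH:1]/c1ccc(Cl)cc1`: N8 carries a methyl group and a formal plus charge, O4 on N8 carries a formal minus charge, and C1, joined to N8 by a double bond, carries a hydrogen and the chlorophenyl group. Its partner is `C[C:9]#[C:2]Br`: a triple bond joins C9 and C2, with a methyl group on C9 and the bromine on C2. O4 and C1 are the two ends that can reach the alkyne, and each alkyne carbon can go to either end. That gives a fork.

One branch runs `C/[N+:8]([O-:4])=[CH:1]/c1ccc(Cl)cc1.C[C:9]#[C:2]Br>>C[N:8]1[O:4][C:9](C)=[C:2](Br)[C@@H:1]1c1ccc(Cl)cc1`. On this branch, the bromo-bearing carbon at carbon path, C1-C2 forms and O4-C9 forms, and the bromine lands on the ring carbon bonded to C1. The other branch, the bromo-bearing carbon at oxygen path, ends in `C[C:9]1=[C:2](Br)[O:4][N:8](C)[C@H:1]1c1ccc(Cl)cc1`: there C1-C9 forms and O4-C2 forms, and the bromine lands on the ring carbon bonded to O4. Both products hold a five-membered ring of O4, N8, C1 and the two alkyne carbons. On both branches C1-N8 drops to a single bond, and the triple bond ends as a ring double bond.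

What might one guess from the structures alone? The forecaster reasoned that O4 would act as the nucleophilic end of the dipole and C1 as the electrophilic end. It reasoned, probably mistakenly, that the bromine and the methyl group would make C9 the nucleophilic end of the triple bond and leave C2 as the end a nucleophile would prefer; the usual polarity of such a bromoalkyne is the reverse. From that premise, the forecaster argued that the electronically matched pairing would be O4 with C2 and C1 with C9. The forecaster judged that the bromine would be better placed next to the small O4 than next to the aryl-bearing C1. The forecaster expected that the bromo-bearing carbon at oxygen path would have the lower barrier, and it guessed a clear gap between the two.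

The level is ωB97M-V/def2-TZVP//B3LYP-D3(BJ)/def2-SVP in the gas phase, the energies are given in electronic energy and a barrier is counted from the separated molecules, unless something else is named. The blind forecast that the bromo-bearing carbon at oxygen path would have the lower barrier does not hold: the barrier in electronic energy above the separated molecules at ωB97M-V/def2-TZVP//B3LYP-D3(BJ)/def2-SVP in the gas phase on the bromo-bearing carbon at oxygen path, 16.2 kcal/mol, is higher than that on the bromo-bearing carbon at carbon path, 14.0 kcal/mol. On the size of the gap, the blind forecast of 2.5 kcal/mol for the gap by which the bromo-bearing carbon at oxygen path would lie below the other, both barriers taken in electronic energy above the separated molecules at ωB97M-V/def2-TZVP//B3LYP-D3(BJ)/def2-SVP in the gas phase, came out 4.7 kcal/mol too large.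

Now let us walk each path to its saddle point. At each transition state the reacting atoms form a ring of five atoms. The optimised geometry has C1-C2 at 2.22 Å and O4-C9 at 2.12 Å at the transition state of the bromo-bearing carbon at carbon path. The rival saddle point has C1-C9 at 2.28 Å and O4-C2 at 2.05 Å at the transition state of the bromo-bearing carbon at oxygen path.

With both saddle points in view, the barriers come next: the barrier in electronic energy above the separated molecules at ωB97M-V/def2-TZVP//B3LYP-D3(BJ)/def2-SVP in the gas phase of the bromo-bearing carbon at oxygen path lies 2.2 kcal/mol above that of the bromo-bearing carbon at carbon path. The bromo-bearing carbon at carbon path is favoured over the bromo-bearing carbon at oxygen path, of the paths computed.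

What sets the two transition states apart? Take progress along the path to begin with. The charges are IAO charges and the bond orders are of Wiberg's kind, in the IAO basis, at B3LYP-D3(BJ)/def2-SVP. C1-C2 and O4-C9 are about equally far along at the transition state of the bromo-bearing carbon at carbon path, and O4-C2 and C1-C9 are about equally far along at the transition state of the bromo-bearing carbon at oxygen path. The transition state is early in both paths.

Next, look at the atoms themselves. At the nitrone carbon, the charge on C1 at the transition state of the bromo-bearing carbon at carbon path, -0.02 e, and that at the transition state of the bromo-bearing carbon at oxygen path, -0.03 e, are about the same. The atom O4 shows -0.43 e on O4 at the transition state of the bromo-bearing carbon at carbon path, beside -0.41 e on O4 at the transition state of the bromo-bearing carbon at oxygen path. The alkyne carbons of the bromo-bearing carbon at carbon path show -0.25 e on C2 at the transition state of the bromo-bearing carbon at carbon path and 0.03 e on C9. Those of the bromo-bearing carbon at oxygen path show -0.14 e on C2 at the transition state of the bromo-bearing carbon at oxygen path and -0.10 e on C9.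

Beyond the saddle points lie the products, and the reaction energy in electronic energy between the separate, relaxed molecules of the two sides at ωB97M-V/def2-TZVP//B3LYP-D3(BJ)/def2-SVP in the gas phase on the bromo-bearing carbon at carbon path, -52.8 kcal/mol, is lower than that on the bromo-bearing carbon at oxygen path, -49.7 kcal/mol. Then comes one more pair of barriers: the barrier in electronic energy above the separated molecules at B3LYP-D3(BJ)/def2-SVP in the gas phase on the bromo-bearing carbon at oxygen path, 12.1 kcal/mol, is higher than that on the bromo-bearing carbon at carbon path, 9.7 kcal/mol.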